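Read the drawing group by group. The step as drawn runs `CCOC(=O)c1ccc(/[N:7]=[C:8](\C)[N:9]=[N+:5]=[N-:4])cc1>>CCOC(=O)c1ccc(-[n:7]2[c:8](C)[n:9][n:5][n:4]2)cc1`. N7 carries a benzene ring, and that ring holds an ethyl ester group at the position opposite N7. C8, the neighbour of N7, carries a methyl group. On its other side C8 is bonded to N9, and N9 opens a chain of three nitrogens, N9, N5 and N4, which is the azide group. N5 bears a formal positive charge and N4, at the tip of the chain, a formal negative charge.

The step drawn here, read from left to right, is an azide-tetrazole ring closure. The product is drawn with a five-membered ring of four nitrogens and one carbon, with the methyl group on the carbon and the ester-bearing aryl group on a nitrogen. One bond must form, N7-N4, and it joins the nitrogen that carries the aryl group to the tip of the azide chain, so the ring closes. No bond breaks. In the reactant C8-N9 is drawn as a single bond, while N7-C8 and N5-N4 are drawn as double bonds. In the product all three stand in the ring.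

What the drawing leaves open is the height of the climb and where on the path the transition state lies. Barriers are counted from the minimum at the reactant end of the path; unless something else is named they are given in electronic energy, in the gas phase, at B3LYP-D3(BJ)/def2-SVP. By bond order is meant the Wiberg bond order in the IAO basis. The bond to look at is N7-N4. 1% into the stretch of the path in which the bonds change, the electronic energy at B3LYP-D3(BJ)/def2-SVP in the gas phase stands at 11.1 kcal/mol above the minimum at the reactant end of the path; N7-N4 is 2.50 Å long (bond order 0.11).

Where does the transition state lie? The transition state comes at 34% of the stretch of the path in which the bonds change. Judged by how far the bond changes have come, the transition state is early. The path runs in one stage. How high is the climb? The calculation finds a barrier of 14.6 kcal/mol in electronic energy above the minimum at the reactant end of the path at B3LYP-D3(BJ)/def2-SVP in the gas phase. Beside it stands a barrier of 15.3 kcal/mol in electronic energy above the minimum at the reactant end of the path at ωB97M-V/def2-TZVP//B3LYP-D3(BJ)/def2-SVP in the gas phase.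

Now look again at N7 and N4. 48% into the stretch of the path in which the bonds change, the electronic energy at B3LYP-D3(BJ)/def2-SVP in the gas phase stands at 13.7 kcal/mol above the minimum at the reactant end of the path; N7-N4 is 1.99 Å long (bond order 0.49). The point at 48% of that stretch is not the path's end: its energy stands 24.3 kcal/mol above the minimum at the product end of the path. For the whole step the calculation gives a reaction energy of -10.6 kcal/mol in electronic energy between the minima at the two ends of the path at B3LYP-D3(BJ)/def2-SVP in the gas phase.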